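Every bond stays the same on both sides of this step, and one drawing serves for start and end: `c1(cc(ccc1)[C@@H](Nc1cncc(n1)Cl)C)N[C:3]([C@@H:6]1[CH2:7][N:2]([CH3:5])[CH2:8][CH2:1][CH2:4]1)=O`. You asked what it costs this ring to move. Watch the six-membered ring C6-C7-N2-C8-C1-C4, where N2 carries the methyl group C5 and C6 carries the amide carbonyl carbon C3. The amide nitrogen leads to a benzene ring, and from there an arm runs to the chlorine-bearing pyrazine. The motion is a piperidine ring passing out of its chair. C3 on C6 is axial and C5 on N2 is equatorial in the starting chair. From the chair the ring goes over to a twist-boat. Coordinates and energies were taken from OrbMol v2 (a neural network potential).

The forecaster began from the ordinary path of a saturated six-membered amine, which climbed through a region of strong eclipsing into a shallow twist-boat well, and reasoned that the shorter carbon-nitrogen bonds and the missing axial hydrogen on nitrogen trimmed the torsional cost a little. The axial carbonyl group seemed to suffer only one real syn-axial hydrogen contact, since it shared its face with the lone pair on N2 and the axial hydrogen on C1, and leaving the chair could relieve that mild strain. The forecaster judged that relief outweighed by something else: in the gas phase the amide hydrogen could turn toward the lone pair on N2 and close a six-membered internal hydrogen bond through C3, C6 and C7. Distorting the ring was taken to weaken or misalign that contact, adding to both the barrier and the end energy, although a suitable twist might keep part of it, and the full bond strength was not charged. C5 was pictured going roughly isoclinal in the twist form at a small penalty, while the distant aryl arm with its chloropyrazine was left to follow along. The forecast settled on a barrier a little above the parent ring's value and a twist-boat well above the start.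

Now for the calculation. The potential was trained to match ωB97M-V in def2-TZVPD. Follow the ring from its start along the path. Numbers mean gas-phase electronic energy, counted from the starting form. The path crosses a saddle point 10.6 kcal/mol above the start. The path began from a single initial conformer. The forecast of 10.8 kcal/mol for the barrier was 0.2 kcal/mol too high. Counted from the start, the final form is 5.8 kcal/mol higher. The forecast of 6.0 kcal/mol for end minus start lay 0.2 kcal/mol too high. The same saddle leaves a barrier of 4.8 kcal/mol for the way back.

The ring's geometry completes the picture. The ring's puckering amplitude reads 0.59 Å at the saddle point, against 0.57 Å in the chair and 0.79 Å in the twist-boat. The angle sum at N2 reads 330° at the transition state, against about 335° in the chair and about 335° in the twist-boat. A chair with an axial group need not be the lower of the ring's two chairs. The step ends short of the inverted chair, which was not computed.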